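How close can a forecast made from structures alone come to the calculated barrier and transition state of this step?

Let us begin with what the forecaster could see, and what it could not. It had the reaction as drawn: `O=[C:7]1[CH:6]=[C:5](c2ccccc2)[C@H:1]1C1CC1>>O=[C:7]=[CH:6]/[C:5](c1ccccc1)=[CH:1]\C1CC1`. It also had the list of changing bonds, the level and the medium, and it had no number from the calculation.

Now read the left side with me. C7 is the carbonyl carbon of a four-membered ring, bonded to C6 and to C1. C5 and C6 share the ring double bond, C5 carries a phenyl group, and C1 carries a cyclopropyl group. On the right the ring has opened. C7-C1 breaks, C7-C6 rises to a double bond, C5-C1 rises to a double bond, and C6-C5 drops to a single bond.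

As drawn, from left to right, this step is an electrocyclic ring opening of a cyclobutenone to a vinylketene.

The forecaster expected all the groups to ease the process. It reasoned that the phenyl group on C5 would conjugate with the emerging pi system. The forecaster thought the cyclopropyl group on C1 would donate into the stretching bond and lower the barrier. It argued that the carbonyl group would help too, and it judged the opening of the four-membered ring to be the main driving force. The barrier was expected to fall below that of the unsubstituted ring.

The forecaster reasoned that the pi reorganization would be concerted with the stretch of the breaking bond. It expected a reaction close to thermoneutral, and it concluded that the transition state would be central. The breaking bond should be stretched beyond a single bond and still be unsevered.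

Now we can turn to the calculation. What follows is free energy (harmonic, 1 M) at ωB97M-V/def2-TZVP on geometries from B3LYP-D3(BJ)/def2-SVP in the gas phase wherever nothing else is named, with each barrier counted from the reactant at its lowest located minimum. For the step as a whole, the calculation finds a -0.8 kcal/mol reaction energy in free energy (harmonic, 1 M) between the separate, relaxed molecules of the two sides at ωB97M-V/def2-TZVP//B3LYP-D3(BJ)/def2-SVP in the gas phase. The climb to the saddle point is a barrier in free energy (harmonic, 1 M) above the reactant at its lowest located minimum at ωB97M-V/def2-TZVP//B3LYP-D3(BJ)/def2-SVP in the gas phase that comes to 29.3 kcal/mol. The blind forecast of 27.0 kcal/mol for the barrier in free energy (harmonic, 1 M) above the reactant at its lowest located minimum at ωB97M-V/def2-TZVP//B3LYP-D3(BJ)/def2-SVP in the gas phase lies 2.3 kcal/mol under the calculated value.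

Next comes the breaking bond. The optimised structures have C7-C1 at 1.57 Å at the reactant end of the path and C7-C1 at 2.11 Å at the transition state. The forecast of 2.10 Å for C7-C1 is 0.01 Å shorter than the calculated value and counts as a hit.

For the electronic picture, the bond orders are of Wiberg's kind, in the IAO basis and the charges are IAO charges, at B3LYP-D3(BJ)/def2-SVP. The carbonyl end of the breaking bond has a charge of 0.37 e on C7 at the reactant end of the path and a charge of 0.40 e on C7 at the transition state. Its other end has a charge of -0.16 e on C1 at the reactant end of the path and a charge of -0.21 e on C1 at the transition state.

Now look at the bonds themselves. The transition state carries a C7-C1 bond order of 0.41, and C7-C1 has covered 58% of the way to its product bond order. The three other changing bonds stand at a C7-C6 bond order of 1.36, a C5-C1 bond order of 1.28 and a C6-C5 bond order of 1.33. The blind forecast that the transition state would be central holds: the saddle point is central.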